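Look first at what sits on the reacting atoms of `C/[N+:9]([CH2-:5])=[CH:7]/c1ccc([N+](=O)[O-])cc1` and `C[C:6]#[CH:3]`. Around N9 you find a methyl group and two carbons. C5 is a bare methylene end with a formal negative charge, while N9 has a formal positive charge. C7 is double-bonded to N9 and bears one hydrogen and a para-nitrophenyl ring. Now the partner: C6 and C3 are joined by a triple bond, C6 carries a methyl group, and C3 carries a hydrogen. So the two ends of the alkyne differ, and so do the two carbon ends around N9.

What can these molecules do with each other? Each product holds a five-membered ring with one nitrogen in it. Two bonds form on each path, and you have two ways of pairing the ends. The substituted carbon at unsubstituted carbon path is `C/[N+:9]([CH2-:5])=[CH:7]/c1ccc([N+](=O)[O-])cc1.C[C:6]#[CH:3]>>C[N:9]1[CH2:5][C:6](C)=[CH:3][C@H:7]1c1ccc([N+](=O)[O-])cc1`: C7-C3 forms and C5-C6 forms. Read the product and you find the methyl-bearing C6 beside the methylene carbon C5, and the hydrogen-bearing C3 beside the aryl-bearing C7. The substituted carbon at substituted carbon path is `C/[N+:9]([CH2-:5])=[CH:7]/c1ccc([N+](=O)[O-])cc1.C[C:6]#[CH:3]>>C[N:9]1[CH2:5][CH:3]=[C:6](C)[C@H:7]1c1ccc([N+](=O)[O-])cc1`: C7-C6 forms and C5-C3 forms. Here the methyl-bearing C6 stands right beside the aryl-bearing C7.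

Which pairing should you bet on from the drawings alone? From the structures one would expect a weak electronic bias between the two pairings. The forecaster reasoned that the nitrophenyl ring should pull density away from C7, and that C5 should pair with the bare carbon C3. That bias alone would point to the substituted carbon at substituted carbon path. The forecaster argued that on that path the methyl group on C6 would have to approach C7 beside the aryl ring. The forecaster judged that this cost would outweigh the electronic bias. The forecaster expected that the substituted carbon at unsubstituted carbon path would have the lower barrier.

The setting, unless another is named: electronic energy, ωB97M-V/def2-TZVP//B3LYP-D3(BJ)/def2-SVP, the gas phase, with a barrier measured from the separated molecules. On the two barriers, the blind forecast that the substituted carbon at unsubstituted carbon path would have the lower barrier does not hold: the barrier in electronic energy above the separated molecules at ωB97M-V/def2-TZVP//B3LYP-D3(BJ)/def2-SVP in the gas phase on the substituted carbon at unsubstituted carbon path, 4.4 kcal/mol, and that on the substituted carbon at substituted carbon path, 4.3 kcal/mol, are about the same.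

Where does that leave the two rivals? In the calculation, the barrier in electronic energy above the separated molecules at ωB97M-V/def2-TZVP//B3LYP-D3(BJ)/def2-SVP in the gas phase of the substituted carbon at substituted carbon path and that of the substituted carbon at unsubstituted carbon path lie 0.1 kcal/mol apart, which counts as about the same. The substituted carbon at substituted carbon path and the substituted carbon at unsubstituted carbon path lie too close to name a winner.

Now step inside the two transition states. How far have the new bonds come? Charges are IAO charges and bond orders are Wiberg bond orders in the IAO basis, at B3LYP-D3(BJ)/def2-SVP. Take the path with C7 joined to C3. C7-C3 stands at 20% of its change in bond order at the transition state of the substituted carbon at unsubstituted carbon path, and C5-C6 stands at 25% of its change in bond order. C5-C6 and C7-C3 are about equally far along at the transition state of the substituted carbon at unsubstituted carbon path. Next, turn to its rival. C7-C6 stands at 16% of its change in bond order at the transition state of the substituted carbon at substituted carbon path, and C5-C3 stands at 28% of its change in bond order. And where do both saddle points stand on their paths? The transition state is early in both paths.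

What about the charges on the reacting carbons? Begin with the aryl-bearing carbon: the charge on C7 at the transition state of the substituted carbon at unsubstituted carbon path, -0.13 e, and that at the transition state of the substituted carbon at substituted carbon path, -0.14 e, are about the same. At the remaining three carbons, the calculation has C5 with a charge of -0.24 e at the transition state of the substituted carbon at unsubstituted carbon path, C3 with a charge of -0.25 e and C6 with a charge of -0.05 e. The rival saddle point has C5 with a charge of -0.22 e at the transition state of the substituted carbon at substituted carbon path, C6 with a charge of -0.03 e and C3 with a charge of -0.26 e.

And the two products? The reaction energy in electronic energy between the separate, relaxed molecules of the two sides at ωB97M-V/def2-TZVP//B3LYP-D3(BJ)/def2-SVP in the gas phase on the substituted carbon at unsubstituted carbon path, -82.5 kcal/mol, and that on the substituted carbon at substituted carbon path, -83.1 kcal/mol, are about the same. One comparison remains for you to weigh: the barrier in electronic energy above the separated molecules at B3LYP-D3(BJ)/def2-SVP in the gas phase on the substituted carbon at unsubstituted carbon path, 2.9 kcal/mol, is higher than that on the substituted carbon at substituted carbon path, 1.4 kcal/mol.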